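I start with the drawing: `CC(=O)/[CH:5]=[S+:7]/[O-:6].C[C:3]#[C:2]Br>>CC(=O)[C@@H:5]1[S:7][O:6][C:3](C)=[C:2]1Br`. In the first molecule, C5 carries an acetyl group and one hydrogen. C5 is double-bonded to S7, and S7 carries O6. S7 has a formal positive charge and O6 a formal negative one. In the second molecule, C2 carries the bromine and C3 carries the methyl group. C5-C2 and O6-C3 are the new bonds, so a ring of five atoms closes, running C5, S7, O6, C3, C2. C5-S7 drops to a single bond. C2-C3 drops to a double bond. In the product, the bromine stays on C2, the methyl group stays on C3, and the acetyl group stays on C5.

As drawn, from left to right, this step is a 1,3-dipolar cycloaddition of a sulfine (a thiocarbonyl oxide) to an alkyne. This sulfine has two forms, and this step starts from the one with the larger group on carbon across from the oxygen; its barrier and reaction energy count from that form alone.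

I have three questions. How high is the saddle point? What happens to that number when I change the kind of energy, and when I change the method on the same geometries? Where does the step end?

here the level is ωB97M-V/def2-TZVP//B3LYP-D3(BJ)/def2-SVP in the gas phase, energies are told in electronic energy and a barrier is measured from the separated molecules, save where something else is named. For this step the calculation gives a barrier of 21.2 kcal/mol at ωB97M-V/def2-TZVP//B3LYP-D3(BJ)/def2-SVP in the gas phase, in electronic energy, above the separated molecules.

Now I go through the kinds of energy, one at a time. Zero-point energy is the vibrational energy that a molecule keeps even in its lowest state. With that term included, I have a barrier of 22.1 kcal/mol at ωB97M-V/def2-TZVP//B3LYP-D3(BJ)/def2-SVP in the gas phase, in electronic energy with zero-point energy, above the separated molecules. Enthalpy comes next, with a barrier of 21.7 kcal/mol at ωB97M-V/def2-TZVP//B3LYP-D3(BJ)/def2-SVP in the gas phase, in enthalpy, above the separated molecules. Now I take free energy, where the computed value is a barrier of 34.0 kcal/mol at ωB97M-V/def2-TZVP//B3LYP-D3(BJ)/def2-SVP in the gas phase, in free energy (harmonic, 1 atm), above the separated molecules. Moving the standard state gives a barrier of 32.1 kcal/mol at ωB97M-V/def2-TZVP//B3LYP-D3(BJ)/def2-SVP in the gas phase, in free energy (harmonic, 1 M), above the separated molecules. Then I turn to the low modes, and the calculation has a barrier of 34.7 kcal/mol at ωB97M-V/def2-TZVP//B3LYP-D3(BJ)/def2-SVP in the gas phase, in free energy (low modes after Grimme, 1 atm), above the separated molecules. Moving the standard state once more gives a barrier of 32.8 kcal/mol at ωB97M-V/def2-TZVP//B3LYP-D3(BJ)/def2-SVP in the gas phase, in free energy (low modes after Grimme, 1 M), above the separated molecules.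

Next I hold the geometries still and change the method. With the saddle point and the minima on both sides kept as optimised at B3LYP-D3(BJ)/def2-SVP, the barrier in electronic energy above the separated molecules in the gas phase comes to 11.4 kcal/mol at B3LYP-D3(BJ)/def2-SVP, 20.5 kcal/mol at B3LYP/6-31G(d), 17.4 kcal/mol at B3LYP-D3(BJ)/def2-TZVP, 16.3 kcal/mol at M06-2X/6-31G(d) and 21.2 kcal/mol at ωB97M-V/def2-TZVP. I take each change in turn, starting from the method of the geometries. For the first, in electronic energy in the gas phase, the change from B3LYP-D3(BJ)/def2-SVP to B3LYP/6-31G(d)//B3LYP-D3(BJ)/def2-SVP raises the barrier, counted from the separated molecules, by 9.1 kcal/mol. For the second, in electronic energy in the gas phase, the change from B3LYP-D3(BJ)/def2-SVP to B3LYP-D3(BJ)/def2-TZVP//B3LYP-D3(BJ)/def2-SVP raises the barrier, counted from the separated molecules, by 6.0 kcal/mol. For the third, in electronic energy in the gas phase, the change from B3LYP-D3(BJ)/def2-SVP to M06-2X/6-31G(d)//B3LYP-D3(BJ)/def2-SVP raises the barrier, counted from the separated molecules, by 4.9 kcal/mol.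

That leaves the end of the path. The step has a reaction energy of -61.1 kcal/mol at B3LYP-D3(BJ)/def2-SVP in the gas phase, in electronic energy, between the minima at the two ends of the path. The path shows a reaction energy of -54.0 kcal/mol at ωB97M-V/def2-TZVP//B3LYP-D3(BJ)/def2-SVP in the gas phase, in electronic energy, between the minima at the two ends of the path.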